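`c1cc(-c2cc[c:3]([N:8]=[N+:2]=[N-:1])[n:7]c2)ccn1`

The reactant carries an azido group, the chain N8, N2 and N1, on C3 of a six-membered ring with one ring nitrogen, and that ring nitrogen N7 is bonded directly to the same carbon. At the carbon across the ring from C3 stands a second six-membered ring of the same kind, attached through the carbon opposite its own nitrogen. The step as drawn is `c1cc(-c2cc[c:3]([N:8]=[N+:2]=[N-:1])[n:7]c2)ccn1>>c1cc(-c2cc[c:3]3[n:8][n:2][n:1][n:7]3c2)ccn1`. Read along the chain, the path from the end atom N1 to the ring nitrogen N7 runs through N2, N8 and C3, so these two nitrogens belong to one molecule and a bond between them closes a ring. In the product N7-N1 is that new bond. A five-membered ring of one carbon and four nitrogens closes, and it shares C3 and N7 with the first six-membered ring. No bond is drawn as breaking and no atom leaves, so reactant and product are isomers. The formal charges of the azido group, plus on N2 and minus on N1, stand nowhere in the product as drawn. The whole change is thus a ring closure within one molecule, and the second six-membered ring is carried through it unchanged as drawn. How high is the barrier to this closure?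

Each number in a solvent rests on single points at the gas-phase geometries, in electronic energy at B3LYP-D3(BJ)/def2-SVP, and is set against the gas phase; the barrier is counted from the minimum at the reactant end of the path; up to 0.5 kcal/mol counts as about the same. In the calculation, this ring closure has a barrier of 20.9 kcal/mol in the gas phase. N8 stays bonded to C3 and to N2 on both sides of the step. The conductor-like model lowers the barrier by 1.5 kcal/mol in acetonitrile and lowers it by 0.7 kcal/mol in toluene. N7 ends as the nitrogen at the ring fusion of the product, bonded to three ring atoms. SMD lowers the barrier by 2.3 kcal/mol in acetonitrile and lowers it by 1.4 kcal/mol in toluene. For acetonitrile SMD leaves the barrier 0.8 kcal/mol below the conductor-like model's, the larger of the two gaps between the models. The second six-membered ring stands outside the new five-membered ring in the product as drawn. Charges are IAO charges. The labelled atoms are the ring carbon C3, the ring nitrogen N7 and the azide nitrogens N8, N2 and N1; at them N7-N1 forms, C3-N8 gains double-bond character and N2-N1 gives up bond order. At the transition state the labelled atoms bear 0.37 e less charge, signs aside, than at the reactant end of the path. Of every 100 steps computed alike whose labelled atoms bear over 0.10 e less charge, signs aside, at the transition state, acetonitrile in the conductor-like model lowers the barrier in 31, leaves it about the same in 36 and raises it in 33: this step is one of the 31 with the lower barrier; in SMD acetonitrile lowers this step's barrier.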